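On the board we have `N#Cc1ccc([N:4]=[N+:3]=[N-:1])cc1.C[CH:6]=[CH2:5]>>C[C@H:6]1[N:4](c2ccc(C#N)cc2)[N:3]=[N:1][CH2:5]1`. Let us read the groups off the drawing before anything else. N4 carries the aryl ring, and that ring has a cyano group para to N4. N1 is the terminal nitrogen and carries no substituent. On the other molecule, C6 carries a methyl group and C5 is a plain methylene end. As drawn, from left to right, this step is a 1,3-dipolar cycloaddition of an azide to an alkene. To keep our names straight, partner A is `N#Cc1ccc([N:4]=[N+:3]=[N-:1])cc1`, which bears N1, N3 and N4, and partner B is `[CH2:5]=[CH:6]C`, which bears C5 and C6.

What has to happen to the bonds? Two bonds form, N4-C6 and N1-C5. N4-N3 drops to a single bond, and C6-C5 drops to a single bond. The product, `C[C@@H:6]1[CH2:5][N:1]=[N:3][N:4]1c1ccc(C#N)cc1`, holds a ring of five atoms, with the aryl ring on N4 and the methyl group on the neighbouring C6.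

Now, what might we anticipate from these structures alone? One would expect the cyano group to draw electron density out of the azide and to lower its frontier orbitals. The forecaster reasoned that partner A would then be the electrophilic partner against partner B. The forecaster argued that the empty orbital of partner A should have its largest coefficient on N1. It reasoned that the filled orbital of partner B should have its largest coefficient on C5. N1-C5 should therefore be further along at the transition state than N4-C6, and it should be the shorter of the two. The forecaster thought that addition onto a simple unactivated alkene would be slow, and it reasoned that bringing the two partners together would add an entropy cost to the barrier.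

Let us go to the saddle point. The optimised structure has N4-C6 at 2.23 Å and N1-C5 at 2.09 Å at the transition state. For the distance at the methyl-bearing carbon, the forecast of 2.35 Å for N4-C6 was 0.12 Å too long, which counts as a hit. The forecast of 2.15 Å for N1-C5 was 0.06 Å too long, which counts as a hit. For scale, the finished ring has N4-C6 measuring 1.47 Å at the product end of the path and N1-C5 measuring 1.48 Å.

One convention comes in here: the charges are IAO charges and the bond orders are of Wiberg's kind, in the IAO basis, at B3LYP-D3(BJ)/def2-SVP. With that settled, how far has each bond come? We find N4-C6 with a bond order of 0.28 at the transition state and N1-C5 with a bond order of 0.39. In the old framework of the two partners we find N4-N3 with a bond order of 1.37 and C6-C5 with a bond order of 1.54. Put on a scale from reactant to product, N4-C6 has covered 29% of the way to its product bond order. On the same scale, N1-C5 has covered 39% of the way to its product bond order. Across the two forming bonds we have a synchronicity of 0.86 at the transition state. The blind forecast that N1-C5 would be further along than N4-C6 at the transition state has the numbers leaning in its favour: they put N1-C5 ahead, though not by enough on every measure for a firm call.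

Where on the path does this structure lie? The two forming bonds have made 34% of their change in bond order on average at the transition state. The transition state is early, and along the path the bonds change in one stage.

Now the climb itself, and we need our terms for it. Unless something else is named, barriers are counted from the complex of the two partners and given in free energy (low modes after Grimme, 1 atm), in the gas phase, at ωB97X-D/def2-TZVP//B3LYP-D3(BJ)/def2-SVP. The calculation gives a barrier of 26.8 kcal/mol above the complex of the two partners, in free energy (low modes after Grimme, 1 atm) at ωB97X-D/def2-TZVP//B3LYP-D3(BJ)/def2-SVP in the gas phase. The blind forecast of 25.0 kcal/mol for the barrier in free energy (low modes after Grimme, 1 atm) above the complex of the two partners at ωB97X-D/def2-TZVP//B3LYP-D3(BJ)/def2-SVP in the gas phase was 1.8 kcal/mol too low, which counts as a hit.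

What does it cost to bend each partner into shape? The electronic distortion energy of partner A at B3LYP-D3(BJ)/def2-SVP in the gas phase, 22.0 kcal/mol, is larger than that of partner B, 6.5 kcal/mol. Set against that cost, we have an electronic interaction energy of -16.7 kcal/mol between the two distorted partners at the transition state at B3LYP-D3(BJ)/def2-SVP in the gas phase.

And where does the step end? For the whole step we have a reaction energy that comes to -19.5 kcal/mol between the minima at the two ends of the path, in free energy (low modes after Grimme, 1 atm) at ωB97X-D/def2-TZVP//B3LYP-D3(BJ)/def2-SVP in the gas phase.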